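The question is how high the barrier of the step `C[C:5](O[CH:7](N)[CH:1](N)[CH3:3])=[O:9]>>C[C:5]1([OH:9])O[CH:7]1N.N[CH:1]=[CH2:3]` lies and what its transition state looks like.

The forecaster could see the structures, the bonds that change, the level and the medium; it could see no number of the calculation. In the reactant, the ester oxygen links the carbonyl carbon C5 to C7, which also bears an amine group and is joined to C1. C1 bears the second amine group and the methyl carbon C3. Two bonds form and two break. C3-H3 breaks and O9-H3 forms, which moves a hydrogen from the methyl group to the carbonyl oxygen. C7-C1 breaks and C7-C5 forms, which closes a three-membered ring of C5, C7 and the ester oxygen. C1-C3 rises to a double bond, and C5-O9 drops to a single bond. The reacting atoms form a ring of six atoms at the transition state.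

The forecaster reasoned that each of these changes would cost energy. The forecaster reasoned that the hydrogen would have to leave an unactivated methyl group. The forecaster judged that C7-C1 would be an ordinary single bond with nothing to release. The carbonyl would have to give up its strong double bond for a three-membered ring. The forecaster thought that the two amine groups could offer only a small stabilisation against these costs. The forecaster concluded that the step would be strongly uphill, so the transition state should resemble the products. It expected the hydrogen to be well on its way to O9, with C3-H3 clearly stretched. It also expected C7-C1 to be largely broken while the new C7-C5 should be forming. The forecaster concluded that the transition state would be late.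

The calculation comes in with the energies. What follows is electronic energy at ωB97M-V/def2-TZVP on geometries from B3LYP-D3(BJ)/def2-SVP in the gas phase wherever nothing else is named, with each barrier counted from the minimum at the reactant end of the path. The step carries a 41.7 kcal/mol reaction energy in electronic energy between the minima at the two ends of the path at ωB97M-V/def2-TZVP//B3LYP-D3(BJ)/def2-SVP in the gas phase. For the climb to the saddle point, on the geometries optimised at B3LYP-D3(BJ)/def2-SVP, the saddle point's and those of the minima on both sides, the barrier in electronic energy above the minimum at the reactant end of the path in the gas phase comes to 76.6 kcal/mol at B3LYP-D3(BJ)/def2-SVP, 80.4 kcal/mol at M06-2X/def2-TZVP and 81.8 kcal/mol at ωB97M-V/def2-TZVP. The blind forecast of 62.0 kcal/mol for the barrier in electronic energy above the minimum at the reactant end of the path at ωB97M-V/def2-TZVP//B3LYP-D3(BJ)/def2-SVP in the gas phase lies 19.8 kcal/mol under the calculated value.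

The saddle point itself has a single imaginary frequency of 346i cm-1. The optimised structures have C7-C1 at 1.55 Å at the reactant end of the path and C7-C1 at 2.50 Å at the transition state. The forecast of 2.20 Å for C7-C1 is 0.30 Å shorter than the calculated value. The bond from the methyl carbon to the migrating hydrogen shows C3-H3 at 1.10 Å at the reactant end of the path and C3-H3 at 1.13 Å at the transition state. The forecast of 1.40 Å for C3-H3 is 0.27 Å longer than the calculated value. On the forming side, the saddle point has C7-C5 at 1.69 Å and O9-H3 at 1.74 Å. The path ends with C7-C5 at 1.47 Å at the product end of the path and O9-H3 at 0.98 Å. The imaginary mode spreads over the four bonds: C7-C1 makes up 38% of the stretching of the four forming and breaking bonds in the imaginary mode and C7-C5 makes up 31% of the stretching of the four forming and breaking bonds in the imaginary mode. O9-H3 makes up 28% of the stretching of the four forming and breaking bonds in the imaginary mode, and C3-H3 makes up 2% of the stretching of the four forming and breaking bonds in the imaginary mode.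

The bond orders are of Wiberg's kind, in the IAO basis and the charges are IAO charges, at B3LYP-D3(BJ)/def2-SVP. The saddle point carries a bond order of 0.61 for C7-C5 at the transition state and a bond order of 0.21 for C7-C1. For the two bonds to hydrogen it carries a bond order of 0.80 for C3-H3 and a bond order of 0.11 for O9-H3. The two remaining bonds come with a bond order of 1.13 for C1-C3 and a bond order of 1.42 for C5-O9. At the carbonyl oxygen the charges are O9 with a charge of -0.47 e at the reactant end of the path and O9 with a charge of -0.56 e at the transition state. At the carbonyl carbon the pair is C5 with a charge of 0.52 e at the reactant end of the path and C5 with a charge of 0.44 e at the transition state.

How far has each bond come? C7-C1 has covered 78% of the way to its product bond order, and C7-C5 has covered 65% of the way to its product bond order. C3-H3 has covered 18% of the way to its product bond order, and O9-H3 has covered 14% of the way to its product bond order. On average the four forming and breaking bonds stand at 43% of their change in bond order, alongside a synchronicity of 0.57 at the transition state. The path runs in one stage. The blind forecast that the transition state would be late does not hold: this is a central transition state.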